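`CCC[C:7]1=[C:4](C#N)[C:6](=[O:3])[C:5](=[O:10])[O:1]1>>CCC[C:7]([C:4](C#N)=[C:6]=[O:3])=[O:1].[C-:5]#[O+:10]`

`N#C[C:4]1=[C:7](c2cccnc2)[O:1][C:5](=[O:10])[C:6]1=[O:3]>>N#C[C:4]([C:7](c1cccnc1)=[O:1])=[C:6]=[O:3].[C-:5]#[O+:10]`

One class holds both reactions shown: taken from left to right as drawn, either one is a loss of carbon monoxide from a furan-2,3-dione to an alpha-oxoketene.

The propyl member and the 3-pyridyl member start from the same core: a five-membered ring of one oxygen and four carbons, with two neighbouring carbonyl groups and one double bond between ring carbons. Reading round the ring gives O1, C5, C6, C4 and C7. C5 carries O10 and C6 carries O3 as carbonyl oxygens, C4 carries the cyano group, and the ring double bond is C4-C7. Each right-hand side holds two molecules: carbon monoxide, made of C5 and O10, and an open chain running O1, C7, C4, C6, O3, with the cyano group on C4. Two bonds break, O1-C5 and C5-C6. O1-C7 rises to a double bond, which makes C7 a ketone carbon. C6-C4 rises to a double bond, which gives the ketene end. C4-C7 drops to a single bond, and C5-O10 rises to the triple bond of carbon monoxide.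

The one group that is changed sits on C7. The propyl member has a straight chain of three carbons there, and the 3-pyridyl member has a pyridine ring, bonded through the carbon two atoms along from the ring nitrogen. The group stands on C7 on both sides, and C7 is an atom whose bonds change: it is one end of O1-C7 and of C4-C7. Of the two bonds that break, O1-C5 has O1, a neighbour of C7, as one end, and C5-C6 lies further off.

One definition serves both members: right-hand side less left-hand side, taken between the separate, relaxed molecules of the two sides; only the kind of energy changes; level and medium stay B3LYP-D3(BJ)/def2-SVP and the gas phase; lower means more negative or less positive, and a lower member is named only where the two differ by more than 1.0 kcal/mol; the four numbers rest on the structures optimised at B3LYP-D3(BJ)/def2-SVP, on which the harmonic frequencies are computed at the same level; the zero-point-corrected energy of a molecule is its electronic energy together with what its harmonic vibrations hold at absolute zero. The propyl member has a reaction energy of 23.2 kcal/mol in electronic energy, the 3-pyridyl member one of 26.3 kcal/mol; the two differ by 3.1 kcal/mol, with the propyl member the lower. Taken in the zero-point-corrected energy, the reaction energy is 18.9 kcal/mol in the propyl member's case and 22.1 kcal/mol in the 3-pyridyl member's, so that the propyl member lies 3.2 kcal/mol lower. On paper, the 3-pyridyl member's reaction forwards and the propyl member's backwards add up to an exchange, whose energy is the 3-pyridyl member's reaction energy less the propyl member's. On going from electronic energy to the zero-point-corrected energy the reaction energy of the propyl member shifts by -4.3 kcal/mol, the one of the 3-pyridyl member by -4.2 kcal/mol; the difference reads +3.1 kcal/mol in electronic energy and +3.2 kcal/mol in the zero-point-corrected energy and so changes by 0.1 kcal/mol. For this class the count runs over 387 pairs, which draw on 281 reactions: the median shift of a reaction energy is 4.3 kcal/mol in size, the median change of a difference 0.1 kcal/mol; eight in ten differences change by 0.2 kcal/mol or less; of 227 pairs with a lower member in electronic energy, that member is still the lower in the zero-point-corrected energy in 222, the other one in none, and the call is too close in 5; this pair was itself counted for the class. If a further pair from the class is to be judged, take the difference as it stands in electronic energy and use that value in the zero-point-corrected energy: eight pairs out of ten stay within 0.2 kcal/mol; the ranking is kept in 222 of 227 ranked pairs; for a single reaction energy the median shift is 4.3 kcal/mol: at least twice a difference's 0.1 kcal/mol; agreement between the two settings is counted; the accuracy of the harmonic treatment is a separate matter. This pair's own difference changes by 0.1 kcal/mol between the two settings, within the rule's 0.2 kcal/mol; the ranking is the same both times: the propyl member lies lower in electronic energy and in the zero-point-corrected energy.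

How often such an estimate holds was counted on some computed cases of the class; for further cases it may hold less often.

The electronic reaction energies are better taken from ωB97M-V/def2-TZVP, which on the same geometries gives +15.4 kcal/mol for the propyl member and +16.7 kcal/mol for the 3-pyridyl member.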